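`[CH:7]#[N+:5][S-:2].C[C:1](C)=[CH:9]c1ncco1>>C[C:1]1(C)[S:2][N:5]=[CH:7][C@@H:9]1c1ncco1`

`[CH:7]#[N+:5][S-:2].C[C:1](C)=[CH:9]c1cccnc1>>C[C:1]1(C)[S:2][N:5]=[CH:7][C@@H:9]1c1cccnc1`

Each of the two reactions drawn here, read from left to right, is a 1,3-dipolar cycloaddition of a nitrile sulfide to an alkene.

The single change between the two structures is the ring on C9: an oxazol-2-yl group in the oxazol-2-yl member, a 3-pyridyl group in the 3-pyridyl member. The oxazol-2-yl group is a five-membered ring with one oxygen and one nitrogen, joined to C9 through the carbon that lies between them. The 3-pyridyl group is a six-membered ring with one nitrogen, joined to C9 through a carbon one atom removed from that nitrogen. The other reactant is the same in both members: the nitrile sulfide, a chain of C7, N5 and S2, with a hydrogen on C7, a triple bond C7-N5, a formal positive charge on N5 and a formal negative charge on S2. In each alkene, C1 bears two methyl groups and is double-bonded to C9, which bears one hydrogen. Two bonds form, C7-C9 and S2-C1, and none breaks as drawn; C9-C1 drops to a single bond, and C7-N5 drops to a double bond. The varied group sits directly on C9, one end of the new bond C7-C9. Each product is a neutral five-membered ring of three carbons, one nitrogen and one sulfur. Its ring runs from C1 through S2, N5, C7 and C9 back to C1, with the two methyl groups on C1 and the varied group on the stereocentre C9.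

Either member's barrier starts from the separated molecules; the geometries come from B3LYP-D3(BJ)/def2-SVP for both kinds of energy, the harmonic frequencies from the same level; the numbers compared are barriers at B3LYP-D3(BJ)/def2-SVP in the gas phase; which barrier is the lower is said only for gaps over 1.0 kcal/mol; for the free energies every molecule counts as an ideal gas at 1 atm and 298.15 K; from two separated molecules a barrier in free energy also counts the free motion that is lost when the two move as one at the saddle point, which the electronic energy leaves out. In electronic energy the barrier is 7.1 kcal/mol for the oxazol-2-yl member and 5.2 kcal/mol for the 3-pyridyl member: the two lie 1.9 kcal/mol apart, and the 3-pyridyl member has the lower barrier. For the oxazol-2-yl member the barrier in free energy is 19.4 kcal/mol, for the 3-pyridyl member it is 17.5 kcal/mol: the two lie 1.9 kcal/mol apart, and the 3-pyridyl member has the lower barrier. The barriers move by +12.3 kcal/mol for the oxazol-2-yl member and by +12.3 kcal/mol for the 3-pyridyl member between electronic energy and free energy: taken as the 3-pyridyl member's barrier less the oxazol-2-yl member's, the gap is -1.9 kcal/mol before the change and after, no move to the tenth. Across 522 counted pairs of 364 reactions in this class, a single barrier moves by a median of 13.0 kcal/mol, the gap of a pair by a median of 0.5 kcal/mol, signs left aside; eight of ten gaps keep within 1.0 kcal/mol; counted over the 284 pairs whose gap is called in electronic energy: the same order in free energy in 229, the other order in 1, too close to call in 54; the count holds this pair too. Turning to a further pair of the class, take the gap in electronic energy as the estimate of the gap in free energy, usually to within 1.0 kcal/mol; the barriers themselves move at least twice as far: 13.0 kcal/mol in the median against 0.5 kcal/mol; how true the harmonic treatment is lies outside these numbers. For this pair the gap's move is 0.0 kcal/mol: within the 1.0 kcal/mol of eight in ten; the 3-pyridyl member has the lower barrier in electronic energy and in free energy alike: the order holds.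

How often such an estimate holds was counted on some computed cases of the class; for further cases it may hold less often.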